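The step `COC[C:6]#[N+:3][CH-:4]/[CH:8]=[CH:5]/C>>COC[C:6]1=[N:3][CH:4]=[CH:8][C@H:5]1C` has one bond to make, C6-C5, and none to break. The step drawn here, read from left to right, is a 1,5-electrocyclisation of a C-vinyl nitrile ylide. The five atoms C6, N3, C4, C8 and C5 form an open chain in the reactant, with C6 and C5 at its two ends. C6 carries the methoxymethyl group and C5 carries the methyl group, and both groups stand unchanged on the other side of the arrow. N3 bears a formal positive charge and C4 a formal negative charge. C4, C8 and C5 each bear one hydrogen atom in the reactant and keep it in the product, so no hydrogen atom moves. In the drawn reactant the double bond C8-C5 has C4 and the methyl group trans across it. In the drawing, C6-C5 is the new bond, C6-N3 drops to a double bond, C8-C5 drops to a single bond and C4-C8 rises to a double bond. The drawn product holds a five-membered ring of one nitrogen atom and four carbon atoms, and it carries no formal charge. The ring carbon with the methyl group is a stereocentre in that drawing. The drawings leave open what the energy and the distance between the two ends of the chain do on the way from one structure to the other.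

Unless something else is named, an energy here is an electronic energy at B3LYP-D3(BJ)/def2-SVP in the gas phase and a barrier is counted from the minimum at the reactant end of the path. Bond orders are Wiberg bond orders in the IAO basis and charges are IAO charges. The atoms to look at are C6 and C5: the point at 25% of the stretch of the path in which the bonds change has an electronic energy at B3LYP-D3(BJ)/def2-SVP in the gas phase of 11.9 kcal/mol above the minimum at the reactant end of the path, with 2.52 Å for C6-C5 (bond order 0.23). Where does the transition state lie? The transition state comes at 34% of the stretch of the path in which the bonds change. How high is that saddle point? The calculation gives a 12.3 kcal/mol barrier at B3LYP-D3(BJ)/def2-SVP in the gas phase, in electronic energy, above the minimum at the reactant end of the path, and beside it stands a 10.0 kcal/mol barrier at ωB97M-V/def2-TZVP//B3LYP-D3(BJ)/def2-SVP in the gas phase, in electronic energy, above the minimum at the reactant end of the path. How far has the bond change come at that transition state? Judged by how far the bond change has come at the transition state, 25% (under 40% early, over 60% late), the transition state is early; the per cent of the stretch says where it lies on the way, which is another measure. At what point of the stretch does C6-C5 reach the middle of its change? C6-C5 reaches half of its change at 53% of the stretch of the path in which the bonds change. The path runs in one stage. C6 and C5 are once more the atoms to look at: the point at 98% of the stretch of the path in which the bonds change has an electronic energy at B3LYP-D3(BJ)/def2-SVP in the gas phase of 17.2 kcal/mol below the minimum at the reactant end of the path, with 1.65 Å for C6-C5 (bond order 0.94). From the point at 98% of that stretch the energy has 21.1 kcal/mol yet to fall to the minimum at the product end of the path. The step has a reaction energy of -38.3 kcal/mol at B3LYP-D3(BJ)/def2-SVP in the gas phase, in electronic energy, between the minima at the two ends of the path. This step's reaction energy is better taken from ωB97M-V/def2-TZVP, which on the same geometries gives -47.6 kcal/mol.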